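`C[C:5]#[N+:9][S-:7].C[C:2](C)=[CH:8]C=O>>C[C:5]1=[N:9][S:7][C:2](C)(C)[C@H:8]1C=O`

`C[C:5]#[N+:9][S-:7].C[C:2](C)=[CH:8]CC#N>>C[C:5]1=[N:9][S:7][C:2](C)(C)[C@@H:8]1CC#N`

The two reactions drawn here belong to one class: read from left to right, each is a 1,3-dipolar cycloaddition of a nitrile sulfide to an alkene.

One change separates the two structures: the group on C8 is a formyl group in the formyl member and a cyanomethyl group in the cyanomethyl member. C8 is an atom that gains a bond, and it stands next to C2, the other alkene carbon that gains one. In the formyl member the carbonyl carbon is bonded straight to C8; in the cyanomethyl member a methylene carbon stands on C8 and carries the cyano group. Shared by both: a nitrile sulfide with a methyl group on C5, C5 triple-bonded to N9, and N9 bonded to S7, with a formal plus on N9 and a formal minus on S7. The alkene partner has its double bond at C8-C2, two methyl groups on C2, and one hydrogen plus the varied group on C8. Two bonds form in both reactions: C5-C8 and S7-C2. C8-C2 drops to a single bond, and C5-N9, triple as drawn on the left, is double as drawn on the right. Each product is a neutral five-membered ring of three carbons, one nitrogen and one sulfur. Going round it: C5, N9, S7, C2, C8.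

Both kinds of energy are asked on one set of geometries, optimised at B3LYP-D3(BJ)/def2-SVP, with the harmonic frequencies from there; gaps of 1.0 kcal/mol or less are left uncalled; both members' barriers are counted from the separated molecules; the level B3LYP-D3(BJ)/def2-SVP and the gas phase hold for every barrier here; the free energies are for 298.15 K, each molecule taken as an ideal gas at 1 atm; at the saddle point the two molecules move as one: of two molecules' translation and rotation only one molecule's is left, and the free energy counts that loss where the electronic energy does not.

The formyl member comes to a barrier of 2.8 kcal/mol in electronic energy, the cyanomethyl member to one of 5.7 kcal/mol; the gap is 2.9 kcal/mol, and the lower barrier is the formyl member's.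

In free energy the barrier is 16.5 kcal/mol for the formyl member and 18.9 kcal/mol for the cyanomethyl member: the formyl member has the lower one, by 2.4 kcal/mol.

The change from electronic energy to free energy moves the formyl member's barrier by +13.7 kcal/mol and the cyanomethyl member's by +13.2 kcal/mol: the gap (the cyanomethyl member's barrier less the formyl member's) goes from +2.9 kcal/mol to +2.4 kcal/mol and so moves by 0.5 kcal/mol.

For the 522 pairs counted in this class, which 364 reactions make up, 13.0 kcal/mol is the median size of a barrier's move and 0.5 kcal/mol that of a gap's; eight of ten gaps move by 1.0 kcal/mol or less; 284 of the pairs have a gap that is called in electronic energy: in free energy the order is kept in 229 of these, turned round in 1 and too close to call in 54; this pair is one of those counted.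

For a further pair of this class, the gap in electronic energy stands for the gap in free energy, give or take 1.0 kcal/mol in eight cases of ten; a single barrier is another matter: its median move, 13.0 kcal/mol, is at least twice the gap's, 0.5 kcal/mol; what is counted is how the change of the kind of energy carries through a pair, not the error of the harmonic treatment.

With 0.5 kcal/mol, the move of this pair's gap lies within the 1.0 kcal/mol that eight of ten keep; the pair's order holds: the formyl member has the lower barrier in electronic energy and in free energy.

How often such an estimate holds was counted on some computed cases of the class; for further cases it may hold less often.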